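How high is the pass between the two ends of this step: `COc1ccccc1[N+:8]([BH3-:6])=[CH2:9]>>COc1ccccc1[N:8]([BH2:6])[CH3:9]`?

The step drawn here, read from left to right, is a hydride shift from boron to carbon in the Lewis adduct of a borane and an imine. The step starts from the Lewis adduct of the borane and the imine, and the B-N bond stays; the saddle point and the path are computed here for that adduct alone, in the gas phase.

Which groups surround the reacting atoms? In the drawing, nitrogen N8 carries three partners: boron B6, the methylene carbon C9 through a double bond, and a benzene ring with a methoxy group on the neighbouring ring carbon. N8 bears the formal plus charge and B6 the formal minus charge. B6 holds three hydrogens, among them H6.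

Which bonds have to change? The new bond is H6-C9, and B6-H6 breaks. C9-N8 drops to a single bond. The product is drawn without formal charges, with a methyl group on N8 and two hydrogens left on B6. H6 thus passes from one neighbour of N8 to the other.

What motion carries the system across the saddle point? The optimised structure has a single imaginary frequency of 438i cm-1, and of the stretching of the two forming and breaking bonds in the imaginary mode, H6-C9 makes up 98%.

How far apart do the atoms stand there? Starting from a B6-H6 distance of 1.22 Å at the reactant end of the path, the saddle point has 1.99 Å for H6-C9 and 1.26 Å for B6-H6 at the transition state. The path closes with an H6-C9 distance of 1.10 Å at the product end of the path.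

The next question concerns the bonding. By bond order is meant the Wiberg bond order in the IAO basis, by charge the IAO charge, at B3LYP-D3(BJ)/def2-SVP. How far has each bond come at the saddle point? H6-C9 has made 10% of its change in bond order at the transition state, and B6-H6 has made 17% of its change in bond order. On average the two forming and breaking bonds stand at 14% of their change in bond order, and the saddle point is early.

What of the two bonds at N8? The same structure shows a C9-N8 bond order of 1.48 at the transition state and a B6-N8 bond order of 0.69. Along the path the bonds change in one stage.

Does H6 carry charge with it on the way? In the calculation, H6 goes from a charge of -0.04 e on H6 at the reactant end of the path to a charge of 0.01 e on H6 at the transition state.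

Now the height of the pass. Here the level is PBE0-D3(BJ)/def2-TZVP//B3LYP-D3(BJ)/def2-SVP in the gas phase, energies are told in free energy (low modes after Grimme, 1 atm) and a barrier is measured from the minimum at the reactant end of the path, save where something else is named. The climb comes out as a 23.9 kcal/mol barrier in free energy (low modes after Grimme, 1 atm) above the minimum at the reactant end of the path at PBE0-D3(BJ)/def2-TZVP//B3LYP-D3(BJ)/def2-SVP in the gas phase.

Where does the step end? Beyond the saddle point comes a reaction energy of -29.7 kcal/mol in free energy (low modes after Grimme, 1 atm) between the minima at the two ends of the path at PBE0-D3(BJ)/def2-TZVP//B3LYP-D3(BJ)/def2-SVP in the gas phase.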